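For the reaction drawn as `C/[CH:2]=[CH:3]/[CH:1]=[CH2:4].c1coc(C[CH:8]=[O:7])n1>>C[C@@H:2]1[CH:3]=[CH:1][CH2:4][C@H:8](Cc2ncco2)[O:7]1` and its four relatives with another group on C2, which quantity changes along with the barrier from member to member?

Two bonds have to be made, C4-C8 and C2-O7. C4 is the methylene end of the diene, C2 is the end that bears the group, C8 is the aldehyde carbon and O7 is its oxygen. As drawn, C1-C3 rises to a double bond, while C4-C1, C3-C2 and C8-O7 each drop to a single bond. At the transition state of each member the reacting atoms C2, C3, C1, C4, C8 and O7 form a ring of six atoms.

The aldehyde `[O:7]=[CH:8]Cc1ncco1` is the same in all five members, and the diene is what changes. The dienes are `[CH2:4]=[CH:1]/[CH:3]=[CH:2]/C` for methyl, `[CH2:4]=[CH:1]/[CH:3]=[CH:2]/c1ccco1` for 2-furyl, `[CH2:4]=[CH:1]/[CH:3]=[CH:2]/SC` for methylthio, `[CH2:4]=[CH:1]/[CH:3]=[CH:2]/C(C)=O` for acetyl and `[CH2:4]=[CH:1]/[CH:3]=[CH:2]/COC` for methoxymethyl. The varied group sits directly on C2, the atom that receives the new bond to O7, at the opposite end of the four-carbon chain from C4. Read by the atom that joins the group to C2, the members fall into three sets. The methyl and methoxymethyl members join through a saturated carbon, and in the methoxymethyl member that carbon bears an ether oxygen. The 2-furyl and acetyl members join through a carbon that carries a double bond of its own, to another ring carbon in the 2-furyl member and to oxygen in the acetyl member. The methylthio member joins through sulfur, which carries a methyl group. Each product keeps the group on C2, next to O7 in the new ring, as in `CS[C@@H:2]1[CH:3]=[CH:1][CH2:4][C@H:8](Cc2ncco2)[O:7]1`, where C2 holds both sulfur and oxygen.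

How high are the barriers, and do these three sets stay apart? The setting, unless another is named: electronic energy, ωB97M-V/def2-TZVP//B3LYP-D3(BJ)/def2-SVP, the gas phase, with a barrier measured from the separated molecules. In the calculation, the lowest barrier in electronic energy above the separated molecules at ωB97M-V/def2-TZVP//B3LYP-D3(BJ)/def2-SVP in the gas phase in the series is 16.9 kcal/mol, for the methylthio member. The saturated pair contributes an 18.1 kcal/mol barrier in electronic energy above the separated molecules at ωB97M-V/def2-TZVP//B3LYP-D3(BJ)/def2-SVP in the gas phase for the methoxymethyl member. With the methyl diene set beside the 2-furyl diene, the barrier in electronic energy above the separated molecules at ωB97M-V/def2-TZVP//B3LYP-D3(BJ)/def2-SVP in the gas phase for the methyl member, 19.1 kcal/mol, is lower than that for the 2-furyl member, 20.5 kcal/mol. The calculation adds that the highest barrier in electronic energy above the separated molecules at ωB97M-V/def2-TZVP//B3LYP-D3(BJ)/def2-SVP in the gas phase in the series is 22.3 kcal/mol, for the acetyl member. The barriers of the five members cover a range of 5.4 kcal/mol between the lowest and the highest value of the barrier in electronic energy above the separated molecules at ωB97M-V/def2-TZVP//B3LYP-D3(BJ)/def2-SVP in the gas phase in the series.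

The reaction energy is the quantity to take up now. As computed, in rising order of the reaction energy in electronic energy between the separate, relaxed molecules of the two sides at ωB97M-V/def2-TZVP//B3LYP-D3(BJ)/def2-SVP in the gas phase: the methoxymethyl member, -30.9 kcal/mol, and the methyl member, -30.3 kcal/mol, and the methylthio member, -30.0 kcal/mol, about the same; the acetyl member, -28.5 kcal/mol; the 2-furyl member, -24.5 kcal/mol. Does the reaction energy go along with the barrier here?

Among the five members, in six of the seven pairs that differ in both, the lower barrier in electronic energy above the separated molecules at ωB97M-V/def2-TZVP//B3LYP-D3(BJ)/def2-SVP in the gas phase goes with the lower reaction energy between the separate, relaxed molecules of the two sides, in the other one with the higher; in two further pairs the barrier differs though the reaction energy does not.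

The next quantity is a length at the transition state, that of C2-O7, the new bond on the atom that bears the varied group. In the optimised structures, in rising order of the length of C2-O7 at the transition state: the methyl member, 2.11 Å, and the methoxymethyl member, 2.12 Å, and the acetyl member, 2.14 Å, about the same; the 2-furyl member, 2.26 Å, and the methylthio member, 2.28 Å, about the same. And does this distance go along with the barrier?

Among the five members, in four of the six pairs that differ in both, the lower barrier in electronic energy above the separated molecules at ωB97M-V/def2-TZVP//B3LYP-D3(BJ)/def2-SVP in the gas phase goes with the longer C2-O7 distance at the transition state, in the other two with the shorter: the two do not go one way together; in three further pairs the barrier differs though that distance does not.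

By bond order is meant the Wiberg bond order in the IAO basis, at B3LYP-D3(BJ)/def2-SVP. How far has C2-O7 come at the transition state of each member? In rising order of the share of its change in bond order that C2-O7 has made at the transition state: the methylthio member, 23%, and the 2-furyl member, 25%, about the same; the acetyl member, 31%, and the methoxymethyl member, 32%, and the methyl member, 32%, about the same. How evenly do the two new bonds change? In rising order of the synchronicity at the transition state: the methylthio member, 0.58, and the 2-furyl member, 0.61, about the same; the acetyl member, 0.73, and the methoxymethyl member, 0.77, and the methyl member, 0.77, about the same.

Which of the two new bonds has come further in the member with sulfur on C2? At the transition state of the methylthio member, C2-O7 is less advanced than C4-C8, and C4-C8 has covered 56% of the way to its product bond order at the transition state of the methylthio member. Over both new bonds, the position on the path comes out like this: on average the two forming bonds stand at 39% of their change in bond order, and the transition state of the methylthio member is early. Turning to the methyl member, C4-C8 is further along than C2-O7 at the transition state of the methyl member, and C4-C8 has covered 50% of the way to its product bond order at the transition state of the methyl member. For that same diene, the transition state of the methyl member is central.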